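The anion `[O:8]=[C:1]([N-:3][Br:2])[C:7]1(c2cccc(Cl)c2)CCC1` has a four-membered carbon ring, and one ring carbon bears a chlorophenyl group. That same carbon, C7, is also bonded to the carbonyl carbon C1. C1 bears oxygen O8 and nitrogen N3, and N3 holds bromine Br2 and the formal negative charge. The reaction as drawn is `Clc1cccc([C:7]2([C:1](=[O:8])[N-:3][Br:2])CCC2)c1>>Clc1cccc([C:7]2([N:3]=[C:1]=[O:8])CCC2)c1.[Br-:2]`. As drawn, from left to right, this step is a Hofmann rearrangement of an N-haloamide anion to an isocyanate and a halide ion. Comparing the two sides, C7-N3 forms, C7-C1 breaks and N3-Br2 breaks, and C1-N3 rises to a double bond. The ring carbon C7 thus passes from C1 to N3, and Br2 leaves as bromide, with the chlorophenyl group and the ring carried along unchanged. How high is the saddle point of this step? And which of the several numbers that one saddle point can carry is meant when the barrier is quoted?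

What follows is electronic energy at ωB97M-V/def2-TZVP on geometries from B3LYP-D3(BJ)/ma-def2-SVP (with p functions on hydrogen) in a conductor-like polarizable continuum model of water, with each barrier counted from the minimum at the reactant end of the path, wherever nothing else is named; the geometries were optimised in that medium too. The calculation finds a barrier of 19.4 kcal/mol above the minimum at the reactant end of the path, in electronic energy at ωB97M-V/def2-TZVP//B3LYP-D3(BJ)/ma-def2-SVP (with p functions on hydrogen) in a conductor-like polarizable continuum model of water for this step. Next on the ladder of energies comes a barrier of 17.8 kcal/mol above the minimum at the reactant end of the path, in electronic energy with zero-point energy at ωB97M-V/def2-TZVP//B3LYP-D3(BJ)/ma-def2-SVP (with p functions on hydrogen) in a conductor-like polarizable continuum model of water. Then comes a barrier of 18.1 kcal/mol above the minimum at the reactant end of the path, in enthalpy at ωB97M-V/def2-TZVP//B3LYP-D3(BJ)/ma-def2-SVP (with p functions on hydrogen) in a conductor-like polarizable continuum model of water. Free energy is the following rung, with a barrier of 17.3 kcal/mol above the minimum at the reactant end of the path, in free energy (harmonic, 1 atm) at ωB97M-V/def2-TZVP//B3LYP-D3(BJ)/ma-def2-SVP (with p functions on hydrogen) in a conductor-like polarizable continuum model of water. A change of standard state gives a barrier of 17.3 kcal/mol above the minimum at the reactant end of the path, in free energy (harmonic, 1 M) at ωB97M-V/def2-TZVP//B3LYP-D3(BJ)/ma-def2-SVP (with p functions on hydrogen) in a conductor-like polarizable continuum model of water. In the treatment of low modes after Grimme, each vibration's entropy lies between that of a harmonic oscillator and that of a free rotor, the softer the vibration the closer to the rotor, while zero-point energy and enthalpy stay harmonic. That treatment yields a barrier of 17.4 kcal/mol above the minimum at the reactant end of the path, in free energy (low modes after Grimme, 1 atm) at ωB97M-V/def2-TZVP//B3LYP-D3(BJ)/ma-def2-SVP (with p functions on hydrogen) in a conductor-like polarizable continuum model of water. With the standard state changed as well, the step has a barrier of 17.4 kcal/mol above the minimum at the reactant end of the path, in free energy (low modes after Grimme, 1 M) at ωB97M-V/def2-TZVP//B3LYP-D3(BJ)/ma-def2-SVP (with p functions on hydrogen) in a conductor-like polarizable continuum model of water.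

The ladder can also be walked at the level of the geometries themselves. The barrier, counted from the minimum at the reactant end of the path, falls by 1.6 kcal/mol when electronic energy with zero-point energy takes the place of electronic energy at B3LYP-D3(BJ)/ma-def2-SVP (with p functions on hydrogen) in a conductor-like polarizable continuum model of water. The barrier, counted from the minimum at the reactant end of the path, falls by 2.0 kcal/mol when free energy (low modes after Grimme, 1 M) takes the place of electronic energy at B3LYP-D3(BJ)/ma-def2-SVP (with p functions on hydrogen) in a conductor-like polarizable continuum model of water.

How does the electronic barrier respond when the level is exchanged on fixed structures? On the geometries optimised at B3LYP-D3(BJ)/ma-def2-SVP (with p functions on hydrogen), the saddle point's and those of the minima on both sides, the barrier in electronic energy above the minimum at the reactant end of the path in a conductor-like polarizable continuum model of water comes to 13.9 kcal/mol at B3LYP-D3(BJ)/ma-def2-SVP (with p functions on hydrogen), 12.6 kcal/mol at B3LYP-D3(BJ)/def2-TZVP, 18.5 kcal/mol at M06-2X/def2-TZVP, 18.8 kcal/mol at ωB97X-D/def2-TZVP and 19.4 kcal/mol at ωB97M-V/def2-TZVP.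

Where does the step lead? The step has a -40.7 kcal/mol reaction energy between the minima at the two ends of the path, in electronic energy at ωB97M-V/def2-TZVP//B3LYP-D3(BJ)/ma-def2-SVP (with p functions on hydrogen) in a conductor-like polarizable continuum model of water. The path shows a -43.2 kcal/mol reaction energy between the minima at the two ends of the path, in electronic energy at B3LYP-D3(BJ)/ma-def2-SVP (with p functions on hydrogen) in a conductor-like polarizable continuum model of water.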